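`C1CC1[C:4]#[N+:9][O-:2].C[C:8]1=[CH:1]C1`

I start with the ring in which the bonds change. At the saddle point the reacting atoms form a ring of five atoms: C1, C4, N9, O2, C8. Let me place them on the two molecules.

One molecule is `C1CC1[C:4]#[N+:9][O-:2]`. C4 carries a cyclopropyl group and is drawn with a triple bond to N9. N9 has the formal positive charge. O2 sits on N9 and has the formal negative charge. The other molecule is `C[C:8]1=[CH:1]C1`. It is a three-membered carbon ring with one double bond, C1-C8. C8 bears the methyl group. C1 bears a hydrogen.

Now I connect the ends. C4-C1 forms. O2-C8 forms. That makes two new bonds, and they tie the three-atom chain C4, N9, O2 to the two alkene carbons. C4-N9 drops to a double bond. C1-C8 drops to a single bond. The product is `C[C@:8]12C[C@H:1]1[C:4](C1CC1)=[N:9][O:2]2`. In it the oxygen sits on the carbon with the methyl group, and the old three-membered ring stays, sharing C1 and C8 with the new heterocycle.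

I commit to that picture. Now the energies. A convention comes before any number: barriers are counted from the separated molecules; unless something else is named they are given in electronic energy, in the gas phase, at B3LYP-D3(BJ)/def2-SVP. The geometries of the saddle point and of the minima on both sides were optimised at B3LYP-D3(BJ)/def2-SVP. Every other level is a single point on those geometries.

My questions are these. How high is the barrier at the geometry's own level? What does each other level give for the same saddle point? How exothermic is the step at each level? By how much does each level shift the barrier?

The geometry's own level comes out with a 6.0 kcal/mol barrier in electronic energy above the separated molecules at B3LYP-D3(BJ)/def2-SVP in the gas phase. I then take the next level in my list and find a 12.1 kcal/mol barrier in electronic energy above the separated molecules at B3LYP/def2-SVP//B3LYP-D3(BJ)/def2-SVP in the gas phase. The level after that gives me an 11.1 kcal/mol barrier in electronic energy above the separated molecules at B3LYP/6-31G(d)//B3LYP-D3(BJ)/def2-SVP in the gas phase. Next in my list stands a 12.5 kcal/mol barrier in electronic energy above the separated molecules at M06-2X/def2-TZVP//B3LYP-D3(BJ)/def2-SVP in the gas phase. Then comes a 9.8 kcal/mol barrier in electronic energy above the separated molecules at ωB97M-V/def2-TZVP//B3LYP-D3(BJ)/def2-SVP in the gas phase. The list of barriers closes with a 10.6 kcal/mol barrier in electronic energy above the separated molecules at ωB97X-D/6-311+G(d,p)//B3LYP-D3(BJ)/def2-SVP in the gas phase.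

Now the two sides of the step. The optimisation level has a reaction energy in electronic energy between the separate, relaxed molecules of the two sides at B3LYP-D3(BJ)/def2-SVP in the gas phase that comes to -68.1 kcal/mol. Two further entries are enough for me here: a reaction energy in electronic energy between the separate, relaxed molecules of the two sides at B3LYP/def2-SVP//B3LYP-D3(BJ)/def2-SVP in the gas phase that comes to -61.9 kcal/mol, and a reaction energy in electronic energy between the separate, relaxed molecules of the two sides at M06-2X/def2-TZVP//B3LYP-D3(BJ)/def2-SVP in the gas phase that comes to -69.4 kcal/mol.

Now the shifts, in the same order. On the dispersion term, at B3LYP-D3(BJ)/def2-SVP, in electronic energy, the D3(BJ) dispersion term lowers the barrier, counted from the separated molecules, by 6.1 kcal/mol. Going from B3LYP-D3(BJ)/def2-SVP to B3LYP/6-31G(d)//B3LYP-D3(BJ)/def2-SVP, in electronic energy in the gas phase, raises the barrier, counted from the separated molecules, by 5.2 kcal/mol. Going from B3LYP-D3(BJ)/def2-SVP to M06-2X/def2-TZVP//B3LYP-D3(BJ)/def2-SVP, in electronic energy in the gas phase, raises the barrier, counted from the separated molecules, by 6.5 kcal/mol. Going from B3LYP-D3(BJ)/def2-SVP to ωB97M-V/def2-TZVP//B3LYP-D3(BJ)/def2-SVP, in electronic energy in the gas phase, raises the barrier, counted from the separated molecules, by 3.8 kcal/mol. Going from B3LYP-D3(BJ)/def2-SVP to ωB97X-D/6-311+G(d,p)//B3LYP-D3(BJ)/def2-SVP, in electronic energy in the gas phase, raises the barrier, counted from the separated molecules, by 4.6 kcal/mol.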